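The reactant `O=C1C=CNC1(O)O` is a five-membered ring. With labels it reads `O[C:8]1(O)[C:6](=[O:9])[CH:5]=[CH:3][NH:4]1`. C8 carries two hydroxyl groups and is bonded to the ring nitrogen N4 and to the carbonyl carbon C6. C6 bears the oxygen O9 and is joined to C5. C5 is drawn with a double bond to C3, and C3 is joined to N4. The product `O[C:8]1(O)[CH:3]([CH:5]=[C:6]=[O:9])[NH:4]1` keeps the two hydroxyl groups on C8 but holds C8, C3 and N4 in a three-membered ring, while C5, C6 and O9 stand outside it as a cumulated chain on C3. Two sigma bonds are exchanged. C8-C3 forms. C8-C6 breaks. In the drawn structures C6-C5 rises to a double bond and C3-C5 drops to a single bond.

The forecaster reasoned that C8 could carry positive charge as its bond to the carbonyl carbon stretches, since three neighbours with lone pairs stand on it. The forecaster thought that the departing unit of carbonyl and alkene could take up negative charge and pass it on to C3. From this it expected the breaking of C8-C6 to come before the closing of C8-C3. The forecaster pictured a charge-separated region between the two events, so the path should run in two stages over a single saddle point. The forecaster argued that the loss of a carbon-carbon bond, the small ring and the cumulated chain in the product should make the step costly, and it expected a late transition state for that reason. The forecaster also guessed a value for the barrier on these same grounds.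

Two conventions are needed for the walk along the path. For the energies, energies are given in electronic energy at B3LYP-D3(BJ)/def2-SVP in the gas phase, unless something else is named, and a barrier is counted from the minimum at the reactant end of the path. For the bonds, by bond order is meant the Wiberg bond order in the IAO basis.

The place to look at the reactant end is the pair of distances from C8 to C6 and to C3. There, 1% into the stretch of the path in which the bonds change, the electronic energy at B3LYP-D3(BJ)/def2-SVP in the gas phase stands at 19.2 kcal/mol above the minimum at the reactant end of the path; C8-C3 is 2.20 Å long (bond order 0.01), C8-C6 is 1.73 Å long (0.79). What remains to be seen is where the same two distances and the energy stand at the other end of the stretch. Near the product end, 97% into that stretch the energy stands at 65.5 kcal/mol; C8-C3 is 1.61 Å long (bond order 0.82), C8-C6 is 2.51 Å long (0.03).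

Where between these two points does the saddle lie? In the calculation, the transition state comes at 59% of the stretch of the path in which the bonds change. Regarding its position, the blind forecast that the transition state would be late holds: judged by how far the bond changes have come, the transition state is late.

How high is the top of the path? The computed profile has a barrier in electronic energy above the minimum at the reactant end of the path at B3LYP-D3(BJ)/def2-SVP in the gas phase that comes to 87.3 kcal/mol. A single-point energy on the same geometries yields a barrier in electronic energy above the minimum at the reactant end of the path at ωB97M-V/def2-TZVP//B3LYP-D3(BJ)/def2-SVP in the gas phase that comes to 88.1 kcal/mol. The blind forecast of 56.0 kcal/mol for the barrier in electronic energy above the minimum at the reactant end of the path at B3LYP-D3(BJ)/def2-SVP in the gas phase came out 31.3 kcal/mol too low.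

Do the two sigma bonds change one by one? Each bond has its own midpoint along the path: C8-C6 reaches half of its change at 44% of the stretch of the path in which the bonds change, and C8-C3 reaches half of its change at 59% of that stretch. Turning to the sequence: the blind forecast that C8-C6 would change before C8-C3 along the path has the numbers leaning in its favour: they put C8-C6 ahead, though not by enough on every measure for a firm call. As to the number of phases along the path, the forecast that the path would run in two stages does not hold: along the path the bonds change in one stage.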